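Nitrous oxide, `[N-:4]=[N+:8]=[O:1]`, carries no substituent: its three atoms run N4, N8, O1, with the formal negative charge on N4 and the formal positive charge on N8. The alkyne `COC(=O)C[C:6]#[CH:9]` has a hydrogen as the one group on C9, and on C6 a methylene group that links the triple bond to a methyl ester, so the ester carbonyl stands one carbon away from C6. The reaction as drawn is `[N-:4]=[N+:8]=[O:1].COC(=O)C[C:6]#[CH:9]>>COC(=O)C[c:6]1[n:4][n:8][o:1][cH:9]1`.

The step drawn here, read from left to right, is a 1,3-dipolar cycloaddition of nitrous oxide to an alkyne.

Two bonds form. O1-C9 joins the oxygen end of nitrous oxide to the alkyne carbon that bears hydrogen, and N4-C6 joins the nitrogen end to the alkyne carbon that bears the methylene group. O1-N8, drawn double in nitrous oxide, drops to a single bond. C9-C6, drawn triple in the alkyne, becomes a ring bond. At the saddle point the reacting atoms form a ring of five atoms. In the product `COC(=O)C[c:6]1[n:4][n:8][o:1][cH:9]1`, C9 bears O1 and its hydrogen, C6 bears N4 and the methylene group, and the formal charges on N4 and N8 are gone.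

In the steps of this class two molecules meet at the saddle point; either barrier is a height above the separated molecules; energies, harmonic frequencies and geometries are from B3LYP-D3(BJ)/def2-SVP, each gas ideal, 1 atm, 298.15 K. To reach a free energy of activation the electronic barrier is corrected for zero-point energy, for thermal enthalpy and, through minus the temperature times its change, for entropy. +10.6 kcal/mol: that is the correction of this step, whose barrier is 23.4 kcal/mol in electronic energy and 34.0 kcal/mol in free energy. Two molecules become one unit at the saddle point, so free motion turns into vibration: the entropy term alone comes to +10.5 kcal/mol. Four in five corrections among 119 counted steps of this class fall between +10.5 kcal/mol and +12.3 kcal/mol; the median is +11.0 kcal/mol; the step told here lies inside that range. Expect a further step's barrier in free energy to be its electronic barrier plus 11.0 kcal/mol, with a margin of 1.3 kcal/mol, as in at least four of five counted steps of the class. Checked on this step itself: 34.4 kcal/mol from the rule, 34.0 kcal/mol from the calculation, a distance of 0.4 kcal/mol, inside the margin.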